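Look first at the two molecules on the board, `O=C1CC[N+:8](=[CH2:6])[N-:2]1` and `CC(=O)OCC[C:1]#[CH:7]`. What sits on the reacting atoms? In the first molecule C6 is a bare methylene end, joined by a double bond to N8, and N8 carries the formal plus charge. N2 is bonded to N8, carries the formal minus charge and has the ring carbonyl group right next to it. The ring that holds both nitrogens has five members. In the second molecule C1 and C7 are the two ends of a triple bond. C7 bears a hydrogen, while C1 bears a chain of two methylene groups that ends at the oxygen of the ester group.

So where can the new bonds go? C6 and N2 must each find a carbon of the triple bond, and there are two ways to pair them. On the path named substituted carbon at nitrogen, `O=C1CC[N+:8](=[CH2:6])[N-:2]1.CC(=O)OCC[C:1]#[CH:7]>>CC(=O)OCC[C:1]1=[CH:7][CH2:6][N:8]2CCC(=O)[N:2]21`, C6-C7 forms and N2-C1 forms. On the path named substituted carbon at carbon, `O=C1CC[N+:8](=[CH2:6])[N-:2]1.CC(=O)OCC[C:1]#[CH:7]>>CC(=O)OCC[C:1]1=[CH:7][N:2]2C(=O)CC[N:8]2[CH2:6]1`, C6-C1 forms and N2-C7 forms. Either way a new ring of five members closes, C1-C7 drops to a double bond, and C6-N8 drops to a single bond.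

Which pairing should you bet on from the structures alone? The forecaster reasoned that C6 would carry the positive, electrophilic character and that N2 would carry the negative charge. It reasoned that the remote ester group would be electronically almost silent. The forecaster expected the alkyl chain to polarise the triple bond. The forecaster reasoned that the filled orbital of the alkyne would have its larger lobe on C1 and that the empty orbital would have its larger lobe on C7, but it probably had this backwards, as an alkyl chain usually puts the larger lobe of the filled orbital on the terminal carbon, here C7. It expected the empty orbital of the other molecule to sit on C6 and the filled one on N2. The forecaster argued that both pairings of orbitals would then point the same way, toward C6-C1 and N2-C7. It judged that the choice would be an electronic one. The forecaster expected that the substituted carbon at carbon path would have the lower barrier, and it guessed a size for the margin.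

Here the level is ωB97M-V/def2-TZVP//B3LYP-D3(BJ)/def2-SVP in the gas phase, energies are told in electronic energy and a barrier is measured from the separated molecules, save where something else is named. Concerning the order of the two barriers, the blind forecast that the substituted carbon at carbon path would have the lower barrier does not hold: the barrier in electronic energy above the separated molecules at ωB97M-V/def2-TZVP//B3LYP-D3(BJ)/def2-SVP in the gas phase on the substituted carbon at nitrogen path, 5.8 kcal/mol, is lower than that on the substituted carbon at carbon path, 9.6 kcal/mol. The blind forecast of 2.0 kcal/mol for the gap by which the substituted carbon at carbon path would lie below the other, both barriers taken in electronic energy above the separated molecules at ωB97M-V/def2-TZVP//B3LYP-D3(BJ)/def2-SVP in the gas phase, came out 5.8 kcal/mol too large.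

Now walk along each path to its saddle point. What do the forming bonds look like there? The calculation shows lengths of 2.13 Å for C6-C7 and 2.41 Å for N2-C1 at the transition state of the substituted carbon at nitrogen path, beside lengths of 2.18 Å for C6-C1 and 2.21 Å for N2-C7 at the transition state of the substituted carbon at carbon path.

Now set the two paths side by side in energy. The substituted carbon at nitrogen path is favoured over the substituted carbon at carbon path, of the paths computed. In the calculation, the barrier in electronic energy above the separated molecules at ωB97M-V/def2-TZVP//B3LYP-D3(BJ)/def2-SVP in the gas phase of the substituted carbon at carbon path lies 3.8 kcal/mol above that of the substituted carbon at nitrogen path.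

What sets the two saddle points apart? Start with how far the bonds have come. The bond orders are of Wiberg's kind, in the IAO basis, at B3LYP-D3(BJ)/def2-SVP. On that measure, the mean share of their change in bond order that the two forming bonds have made at the transition state of the substituted carbon at nitrogen path, 27%, and that at the transition state of the substituted carbon at carbon path, 31%, are about the same. The transition state is early in both paths.

And how evenly do the two bonds of a path form? At the transition state of the substituted carbon at nitrogen path, N2-C1 is less advanced than C6-C7. For the pair of paths, the synchronicity at the transition state of the substituted carbon at carbon path, 0.88, is larger than that at the transition state of the substituted carbon at nitrogen path, 0.70.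

What of the products? The reaction energy in electronic energy between the separate, relaxed molecules of the two sides at ωB97M-V/def2-TZVP//B3LYP-D3(BJ)/def2-SVP in the gas phase on the substituted carbon at nitrogen path, -61.5 kcal/mol, and that on the substituted carbon at carbon path, -62.1 kcal/mol, are about the same.

How far does the gap hang on the method? The barrier in electronic energy above the separated molecules at B3LYP-D3(BJ)/def2-SVP in the gas phase on the substituted carbon at carbon path, 5.1 kcal/mol, is higher than that on the substituted carbon at nitrogen path, -0.9 kcal/mol.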